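`[CH:2]#[N+:4][O-:7].CN(C)[C:3]#[N:8]`

C2 of the nitrile oxide `[CH:2]#[N+:4][O-:7]` carries a single hydrogen, and its other neighbour is N4, which in turn bears O7. C3 of `CN(C)[C:3]#[N:8]` carries a dimethylamino group, while N8 bears no substituent. The reaction as drawn is `[CH:2]#[N+:4][O-:7].CN(C)[C:3]#[N:8]>>CN(C)[c:3]1[o:7][n:4][cH:2][n:8]1`.

The step drawn here, read from left to right, is a 1,3-dipolar cycloaddition of a nitrile oxide to a nitrile.

The nitrile oxide is a chain of three heavy atoms, with a triple bond between C2 and N4 and a single bond between N4 and O7. As drawn, N4 bears a formal positive charge and O7 a formal negative charge. In the other reactant, a triple bond joins C3 and N8, and C3 is also bonded to the amino nitrogen, which bears two methyl groups. This molecule carries no formal charges. Two bonds form between the reactants. C2-N8 forms between the carbon end of the nitrile oxide and the nitrogen end of the cyano group. O7-C3 forms between the oxygen end of the nitrile oxide and the cyano carbon. Written with localised bonds, the product has a double bond in place of each reactant triple bond: C2-N4 drops to a double bond, and N8-C3 drops to a double bond. No bond breaks as drawn, and every atom of both reactants stays in the product. The product `CN(C)[c:3]1[n:8][cH:2][n:4][o:7]1` holds a new five-membered ring, uncharged as drawn, in which O7 bridges N4 and C3 and N8 bridges C2 and C3, with the hydrogen on C2 and the dimethylamino group on C3.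

In this class two molecules meet at the saddle point; level, geometries and harmonic frequencies: B3LYP-D3(BJ)/def2-SVP, gas phase; both barriers count from the separated molecules. Zero-point energy is what a molecule's vibrations keep at absolute zero; a barrier takes in its change from starting point to saddle point. 10.9 kcal/mol in electronic energy, 12.4 kcal/mol with zero-point energy: a correction of +1.5 kcal/mol. Four in five of 56 counted reactions of the class show a correction from +0.4 kcal/mol to +1.2 kcal/mol, median +0.7 kcal/mol. What to try on a further reaction of the class: add 0.7 kcal/mol, allow a margin of 0.5 kcal/mol; at least four cases in five stayed inside that. 10.9 kcal/mol plus 0.7 kcal/mol makes 11.6 kcal/mol; computed: 12.4 kcal/mol; the gap, 0.8 kcal/mol, lies outside the margin.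

How often such an estimate holds was counted on some computed cases of the class; for further cases it may hold less often.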